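`Fc1cc(F)cc([CH2:10]/[CH:9]=[CH:11]\[CH:8]=[CH:7]/[CH:2]=[CH2:1])c1`

Start with what sits where. C10 carries the difluorophenyl ring, the hydrogen H10 and the open end of a carbon chain, and two fluorine atoms sit on that ring. Walking along the chain from C10, C10-C9 is drawn single, C9-C11 double, C11-C8 single, C8-C7 double, C7-C2 single and C2-C1 double. C1 is the methylene end of the chain.

The reaction as drawn: `Fc1cc(F)cc([CH2:10]/[CH:9]=[CH:11]\[CH:8]=[CH:7]/[CH:2]=[CH2:1])c1>>Fc1cc(F)cc(/[CH:10]=[CH:9]/[CH:11]=[CH:8]\[CH:7]=[CH:2]/[CH3:1])c1`.

H10-C1 forms and H10-C10 breaks. C10-C9, C11-C8 and C7-C2 each rise to a double bond, and C9-C11, C8-C7 and C2-C1 each drop to a single bond.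

As drawn, from left to right, this step is a [1,7]-sigmatropic hydrogen shift.

The forecaster reasoned that the ring would weaken H10-C10 and that this would make the barrier cheaper. It assumed that coiling the chain into a helix would be part of the cost. The forecaster argued that the product should be clearly more stable, since the ring would join a longer conjugated chain. A methyl-bearing internal double bond should also be better than the terminal one.

Time for an energy: unless something else is named, an energy here is an electronic energy at ωB97M-V/def2-TZVP on geometries from B3LYP-D3(BJ)/def2-SVP in the gas phase, and a barrier is counted from the reactant at its lowest located minimum. The calculation gives a 25.0 kcal/mol barrier in electronic energy above the reactant at its lowest located minimum at ωB97M-V/def2-TZVP//B3LYP-D3(BJ)/def2-SVP in the gas phase. For the height of this saddle point, the blind forecast of 23.0 kcal/mol for the barrier in electronic energy above the reactant at its lowest located minimum at ωB97M-V/def2-TZVP//B3LYP-D3(BJ)/def2-SVP in the gas phase was 2.0 kcal/mol too low, which counts as a hit.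

Now the other kinds of energy for the same saddle point. Zero-point energy comes in with a 22.4 kcal/mol barrier in electronic energy with zero-point energy above the reactant at its lowest located minimum at ωB97M-V/def2-TZVP//B3LYP-D3(BJ)/def2-SVP in the gas phase. Enthalpy is next, with a 21.5 kcal/mol barrier in enthalpy above the reactant at its lowest located minimum at ωB97M-V/def2-TZVP//B3LYP-D3(BJ)/def2-SVP in the gas phase.

The free energy of activation is the free-energy difference between the saddle point and the reactant, the quantity that governs the rate of a step. Its harmonic form appears as a 24.7 kcal/mol barrier in free energy (harmonic, 1 atm) above the reactant at its lowest located minimum at ωB97M-V/def2-TZVP//B3LYP-D3(BJ)/def2-SVP in the gas phase. Switching the standard state brings a 24.7 kcal/mol barrier in free energy (harmonic, 1 M) above the reactant at its lowest located minimum at ωB97M-V/def2-TZVP//B3LYP-D3(BJ)/def2-SVP in the gas phase. With the low modes treated differently, the step shows a 23.8 kcal/mol barrier in free energy (low modes after Grimme, 1 atm) above the reactant at its lowest located minimum at ωB97M-V/def2-TZVP//B3LYP-D3(BJ)/def2-SVP in the gas phase. The standard-state counterpart of that one is a 23.8 kcal/mol barrier in free energy (low modes after Grimme, 1 M) above the reactant at its lowest located minimum at ωB97M-V/def2-TZVP//B3LYP-D3(BJ)/def2-SVP in the gas phase.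

From where is the barrier counted? The minimum at the reactant end of the path is a starting point of its own, with a 19.6 kcal/mol barrier in electronic energy above the minimum at the reactant end of the path at ωB97M-V/def2-TZVP//B3LYP-D3(BJ)/def2-SVP in the gas phase.

Now where the step leads. The path ends with a -4.9 kcal/mol reaction energy in electronic energy between the minima at the two ends of the path at ωB97M-V/def2-TZVP//B3LYP-D3(BJ)/def2-SVP in the gas phase. Another figure is a -7.9 kcal/mol reaction energy in electronic energy between the minima at the two ends of the path at B3LYP-D3(BJ)/def2-SVP in the gas phase. The relaxed molecules give a -4.6 kcal/mol reaction energy in electronic energy between the separate, relaxed molecules of the two sides at ωB97M-V/def2-TZVP//B3LYP-D3(BJ)/def2-SVP in the gas phase. The blind forecast of -9.0 kcal/mol for the reaction energy in electronic energy between the separate, relaxed molecules of the two sides at ωB97M-V/def2-TZVP//B3LYP-D3(BJ)/def2-SVP in the gas phase was 4.4 kcal/mol too low.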